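`C[Si](C)(C)C[C:4]1=[CH:2][CH2:7][N:3]=[N:8][C@@H:9]1C>>C[Si](C)(C)C/[C:4](=[CH:9]\C)[CH:2]=[CH2:7].[N:8]#[N:3]`

`C[C@@H:9]1[N:8]=[N:3][CH2:7][CH:2]=[C:4]1Cl>>C/[CH:9]=[C:4](\Cl)[CH:2]=[CH2:7].[N:8]#[N:3]`

Taken from left to right as drawn, each of the two reactions is a retro-Diels-Alder loss of dinitrogen from a 3,6-dihydropyridazine to a diene.

The (trimethylsilyl)methyl member and the chloro member start from the same kind of ring and change the same bonds. The left-hand side of each is one molecule: a six-membered ring with two neighbouring nitrogen atoms joined by a double bond, and with one carbon-carbon double bond. The right-hand side of each is two molecules: an open-chain diene and dinitrogen. C9-N8 breaks and C7-N3 breaks, which opens the ring. N3-N8 rises to a triple bond, and these two atoms make up the dinitrogen. In the diene, C9-C4 rises to a double bond, C2-C7 rises to a double bond, and C4-C2 drops to a single bond. The one group that is changed stands on C4, on both sides of each reaction. The chloro member has a chlorine atom there; the (trimethylsilyl)methyl member has a methylene carbon that bears the silicon with its three methyl groups. C4 is itself an atom whose bonds change, and it is bonded to C9, the carbon that loses its bond to N8. On the right-hand side, C4 is an inner carbon of the diene.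

A reaction energy is, for both members, the difference between the separate, relaxed molecules of the two sides, left-hand side subtracted from right-hand side; the same structures, those optimised in the gas phase, are used in both media; the reaction energies compared are electronic ones, from the single level B3LYP-D3(BJ)/def2-SVP; which member has the lower, that is the more negative, reaction energy is said only for differences above 1.0 kcal/mol.

The (trimethylsilyl)methyl member's reaction energy in the gas phase amounts to -31.0 kcal/mol, the chloro member's to -33.9 kcal/mol, so that the chloro member lies 2.9 kcal/mol lower.

In a conductor-like polarizable continuum model of toluene the reaction energy of the (trimethylsilyl)methyl member is -29.2 kcal/mol and that of the chloro member -32.2 kcal/mol; the difference comes to 3.0 kcal/mol, and the lower value belongs to the chloro member.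

The difference, the chloro member's reaction energy less the (trimethylsilyl)methyl member's, is itself a reaction energy: that of a formal exchange, the chloro member's reaction run forwards and the (trimethylsilyl)methyl member's run backwards.

On going from the gas phase to the conductor-like model of toluene the reaction energy of the (trimethylsilyl)methyl member shifts by +1.8 kcal/mol, the one of the chloro member by +1.7 kcal/mol; the difference between the two changes by 0.1 kcal/mol, from -2.9 kcal/mol to -3.0 kcal/mol.

Within the class (315 counted pairs from 253 reactions), 0.2 kcal/mol is the median size of a difference's change, 1.7 kcal/mol that of a reaction energy's shift; in eight pairs out of ten the change is 0.4 kcal/mol or less; of 240 pairs with a lower member in the gas phase, that member is still the lower in the conductor-like model of toluene in 233, the other one in none, and the call is too close in 7; the pairs counted for the class include this pair.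

For a pair of the class that was not counted, no correction is applied: the difference in the gas phase is taken over in the conductor-like model of toluene, and eight times out of ten that misses by 0.4 kcal/mol or less; the ranking is kept in 233 of 240 ranked pairs; one reaction energy alone shifts by 1.7 kcal/mol in the median, at least double the 0.2 kcal/mol of a difference; agreement between the two settings is counted; the accuracy of the continuum model is a separate matter.

This pair: a change of 0.1 kcal/mol in the difference, within the 0.4 kcal/mol that covers eight pairs in ten; in the gas phase as in the conductor-like model of toluene, the lower reaction energy belongs to the chloro member.

How often such an estimate holds was counted on some computed cases of the class; for further cases it may hold less often.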